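How high is the barrier for this nitrile oxide and this alkyne, and how far does the figure depend on the kind of calculation behind it?

Good question, and the place to begin is the groups on the reacting atoms, which the drawing gives directly: `C=C[C:6]#[N+:1][O-:7].COC(=O)[C:9]#[C:4]C(F)(F)F>>C=C[c:6]1[n:1][o:7][c:4](C(F)(F)F)[c:9]1C(=O)OC`. The step drawn here, read from left to right, is a 1,3-dipolar cycloaddition of a nitrile oxide to an alkyne.

One reactant, `C=C[C:6]#[N+:1][O-:7]`, holds the chain of C6, N1 and O7. C6 is joined to N1 by a triple bond, N1 carries the formal positive charge, and O7, bound to N1, carries the formal negative charge. A vinyl group sits on C6, and its double bond is drawn unchanged in the product.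

The other reactant, `COC(=O)[C:9]#[C:4]C(F)(F)F`, is an alkyne with a different group at each end. C9 bears a methyl ester group, attached through its carbonyl carbon, and C4 bears a trifluoromethyl group. Neither alkyne carbon carries a hydrogen.

Two bonds form. C6 joins C9, the ester end of the alkyne, in the new bond C6-C9. O7 joins C4, the trifluoromethyl end, in the new bond O7-C4. No bond breaks: N1 stays bonded to C6 and to O7, and C9 stays bonded to C4. The bonds C6-N1 and C9-C4, each triple as drawn in its reactant, stand in the product as bonds of a ring.

The product, `C=C[c:6]1[n:1][o:7][c:4](C(F)(F)F)[c:9]1C(=O)OC`, has a new five-membered ring of C6, N1, O7, C4 and C9, drawn without formal charges, with the vinyl group on C6, the ester group on C9 and the trifluoromethyl group on C4.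

Electronic energies in the gas phase, barriers from the separated molecules; both levels on geometries from B3LYP-D3(BJ)/def2-SVP. The barrier of this step: 12.9 kcal/mol at B3LYP/def2-SVP; 6.2 kcal/mol at B3LYP-D3(BJ)/def2-SVP; the move, -6.7 kcal/mol. Among the 111 steps of its class computed alike the median move is -6.8 kcal/mol; between -8.5 kcal/mol and -5.2 kcal/mol lie eight of ten: this step lies inside that span. The barrier at B3LYP/def2-SVP with the class's median added came within 1.7 kcal/mol of the barrier at B3LYP-D3(BJ)/def2-SVP in eight of ten or more of these steps: allow for as much on a next step of the class. For this step the sum is 6.1 kcal/mol and the barrier at B3LYP-D3(BJ)/def2-SVP 6.2 kcal/mol: 0.1 kcal/mol apart, within the allowance; taken as it is, the barrier at B3LYP/def2-SVP misses that at B3LYP-D3(BJ)/def2-SVP by 6.7 kcal/mol; this step is one of the 111 steps counted.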